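`COc1c[c:2]([N:9]=[N+:4]=[N-:3])[n:7]cn1>>COc1c[c:2]2[n:9][n:4][n:3][n:7]2cn1`

`c1c[c:2]([N:9]=[N+:4]=[N-:3])[n:7]cn1>>c1c[c:2]2[n:9][n:4][n:3][n:7]2cn1`

As drawn, from left to right, either reaction is an azide-tetrazole ring closure.

One change separates the two structures: the methoxy member has a methoxy group on a ring carbon, and the hydrogen member has a hydrogen on that same carbon. Everything else in the two drawings is identical, labels included. Each reactant is a pyrimidine, a six-membered ring with two nitrogens, carrying an azide chain on C2. Reading the chain outward: N9 is bonded to C2, N4 is the central nitrogen with the formal plus charge, and N3 is the terminal nitrogen with the formal minus charge. N7 is the ring nitrogen bonded to C2. In both reactions N7-N3 forms, and no bond breaks as drawn. C2, N9, N4, N3 and N7 then make up a five-membered ring. Now the position of the changed group. Its carbon carries no label, and one hydrogen-bearing ring carbon stands between it and C2. Its other ring neighbour is the unlabelled ring nitrogen, which is bonded to the carbon next to N7. So the group sits neither on a reacting atom nor next to one, but further off. Each product is a tetrazole ring fused to the pyrimidine ring through C2 and N7, with no formal charges drawn, and the methoxy member's product keeps its methoxy group on the same carbon.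

The barriers are given at B3LYP-D3(BJ)/def2-SVP, in the gas phase, all of them; no lower barrier is named where the two lie within 1.0 kcal/mol; the geometries come from B3LYP-D3(BJ)/def2-SVP for both kinds of energy, the harmonic frequencies from the same level; the zero of both barriers is the reactant at its lowest located minimum; a free energy here means 298.15 K and an ideal gas at 1 atm for every molecule.

In electronic energy the calculation gives 22.4 kcal/mol for the methoxy member and 21.0 kcal/mol for the hydrogen member: the two lie 1.4 kcal/mol apart, and the hydrogen member has the lower barrier.

In free energy, the methoxy member has a barrier of 22.7 kcal/mol and the hydrogen member one of 21.2 kcal/mol, a gap of 1.5 kcal/mol with the hydrogen member as the lower.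

The barriers move by +0.3 kcal/mol for the methoxy member and by +0.2 kcal/mol for the hydrogen member between electronic energy and free energy; with its sign, as the hydrogen member's barrier less the methoxy member's, the gap reads -1.4 kcal/mol and then -1.5 kcal/mol: a move of 0.1 kcal/mol.

With 424 pairs of 368 reactions of this class counted, the median size of a barrier's move is 0.3 kcal/mol, that of a gap's move 0.1 kcal/mol; 0.3 kcal/mol or less is the move of eight gaps in ten; 82 of the pairs have a gap that is called in electronic energy: in free energy the order is kept in 79 of these, turned round in none and too close to call in 3; the count takes in this pair too.

Should a further pair of this class come up, the gap in free energy is usually found within 0.3 kcal/mol of the gap in electronic energy; against a gap's 0.1 kcal/mol, a barrier's own median move is 0.3 kcal/mol: twice as much or more; these numbers are on the change of the kind of energy alone, not on how true the harmonic treatment is.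

With 0.1 kcal/mol, the move of this pair's gap lies within the allowance of 0.3 kcal/mol; and the order stands: the lower barrier is the hydrogen member's in electronic energy and in free energy.

How often such an estimate holds was counted on some computed cases of the class; for further cases it may hold less often.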